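What could the forecaster see, and what was hidden from it? It saw the drawn structures, the two bonds that change, and the method that was to be applied. It saw no energy, no length and no bond order. The whole reaction as drawn is `[SH-:9].C[CH:4](C)[Br:7]>>C[CH:4](C)[SH:9].[Br-:7]`. An anion with its formal charge on sulfur meets a bromide whose carbon C4 carries two methyl groups and one hydrogen. S9-C4 forms. C4-Br7 breaks. On the product side the formal charge stands on bromine. To keep the names straight, partner A is `[SH-:9]`, which bears S9, and partner B is `C[CH:4](C)[Br:7]`, which bears C4 and Br7.

From these structures the forecaster reasoned that sulfur would approach C4 while bromide leaves in the same step. It reasoned that a soft anion paired with a soft leaving group should keep the barrier from becoming large. The forecaster thought that the two methyl groups on C4 would add to the barrier. It reasoned that the complex of the two partners should be only weakly bound, and that the barrier counted from it would therefore be moderate. For the geometry, the forecaster pictured a crossing point at which both changing bonds should be stretched beyond their normal lengths by similar proportions. The forecaster argued that the drive toward the products would be partly offset on the bromide side, so that the transition state should be central.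

What has to be known to begin with? That a genuine saddle point exists for this exchange. The optimised structure has a single imaginary frequency of 323i cm-1, and within that mode S9-C4 makes up 55% of the stretching of the two forming and breaking bonds in the imaginary mode.

How long is the bond to sulfur at that point? In the calculation the saddle point has S9-C4 at 2.85 Å at the transition state, to be set beside S9-C4 at 1.86 Å at the product end of the path. On this distance, the blind forecast of 2.40 Å for S9-C4 at the transition state was 0.45 Å too short.

And the bond to bromine? It starts with C4-Br7 at 2.03 Å at the reactant end of the path, and the computed saddle point has C4-Br7 at 2.60 Å at the transition state. The forecast of 2.45 Å for C4-Br7 was 0.15 Å too short, which counts as a hit. Against the forecaster's picture of similar proportions, S9-C4 is stretched proportionally further than C4-Br7.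

Is the arrangement of the three reacting atoms a straight line? The structure shows an angle S9-C4-Br7 of 150° at the transition state.

Lengths of bonds to different elements are awkward to set against each other, so what says how far each bond has come? A convention is needed here: by bond order is meant the Wiberg bond order in the IAO basis, by charge the IAO charge, at B3LYP-D3(BJ)/ma-def2-SVP (with p functions on hydrogen). On that scale the saddle point carries a bond order of 0.28 for S9-C4 at the transition state and a bond order of 0.40 for C4-Br7. Counted as progress, S9-C4 stands at 28% of its change in bond order, while C4-Br7 stands at 56% of its change in bond order. For the pair, the two forming and breaking bonds have made 42% of their change in bond order on average. Where does that place the saddle point along the path? The blind forecast that the transition state would be central holds: the transition state is central.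

Where does the charge go meanwhile? Sulfur carries -1.04 e on S9 at the reactant end of the path and -0.84 e on S9 at the transition state. Bromine carries -0.19 e on Br7 at the reactant end of the path and -0.68 e on Br7 at the transition state.

Only now can the height be asked about, and a height means nothing until its reference is fixed. For everything in energy, the level is ωB97M-V/def2-TZVP//B3LYP-D3(BJ)/ma-def2-SVP (with p functions on hydrogen) in a conductor-like polarizable continuum model of acetonitrile and the energies are given in electronic energy, unless something else is named; a barrier is counted from the complex of the two partners; the geometries were optimised in that medium too. What does it cost to bring each partner into shape? At the level of the geometry, the 0.0 kcal/mol of electronic energy to distort partner A, the 16.5 kcal/mol of electronic energy to distort partner B and the electronic interaction energy of -5.1 kcal/mol between them add up to the barrier of 11.4 kcal/mol in electronic energy above the separated molecules at B3LYP-D3(BJ)/ma-def2-SVP (with p functions on hydrogen) in a conductor-like polarizable continuum model of acetonitrile. What is obtained at the end of the path? The calculation finds a reaction energy in electronic energy between the minima at the two ends of the path at ωB97M-V/def2-TZVP//B3LYP-D3(BJ)/ma-def2-SVP (with p functions on hydrogen) in a conductor-like polarizable continuum model of acetonitrile that comes to -28.2 kcal/mol. And how high is the climb from the complex? The answer is a barrier in electronic energy above the complex of the two partners at ωB97M-V/def2-TZVP//B3LYP-D3(BJ)/ma-def2-SVP (with p functions on hydrogen) in a conductor-like polarizable continuum model of acetonitrile that comes to 17.7 kcal/mol. As for the height, the blind forecast of 18.0 kcal/mol for the barrier in electronic energy above the complex of the two partners at ωB97M-V/def2-TZVP//B3LYP-D3(BJ)/ma-def2-SVP (with p functions on hydrogen) in a conductor-like polarizable continuum model of acetonitrile was 0.3 kcal/mol too high, which counts as a hit.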